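Notes to self on what "the barrier" means for one saddle point.

The step as drawn: `n1ccc(c(c1)-c1cc[n:5]n2c(-c3ccccc3)cnc12)C.[CH3:8][Br:1]>>c1cc(C)c(-c2cc[n+:5]([CH3:8])n3c2ncc3-c2ccccc2)cn1.[Br-:1]`. The substrate is a fused pair of rings, one six-membered and one five-membered. N5 has two ring neighbours: a carbon bearing hydrogen and the nitrogen shared by both rings. That shared nitrogen is bonded to the carbon carrying the phenyl group, and the methylpyridine ring hangs on the ring carbon opposite N5. In the bromomethane, C8 carries three hydrogens and Br1. Across the arrow, N5-C8 forms and C8-Br1 breaks; N5 bears a positive formal charge in the product, and Br1 stands alone as bromide. In kind, the step is a substitution of halide by the ring nitrogen of a pyridine-type ring.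

How high is the saddle point between these two sides? In which kind of energy is that height quoted, and from which zero? One saddle point can carry several correct numbers, and I want each one labelled.

Before any number, note the setting: gas-phase electronic energy, with barriers measured from the separated molecules, where nothing else is named. Both geometries and energies stem from OrbMol v2 (a neural network potential).

Begin with the plainest number: this step has a barrier of 36.0 kcal/mol above the separated molecules, in electronic energy. The path started from one initial conformer.

The next kind of energy here is free energy, and its low modes need a note for later. In the treatment after Grimme, each vibration's entropy lies between that of a harmonic oscillator and that of a free rotor, closer to the rotor the softer the vibration, while zero-point energy and enthalpy stay harmonic. Free energy (low modes after Grimme, 1 atm and 298 K) in place of electronic energy lifts the barrier counted from the separated molecules by 12.3 kcal/mol. The free-energy figure for the step is a barrier of 48.3 kcal/mol above the isolated molecules, in free energy.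

Now the other question: where does the count begin? The two partners offer two zeros. From the complex of the two partners the electronic barrier is 5.5 kcal/mol higher than from the separate molecules. On that count the step has a barrier of 41.5 kcal/mol above the complex of both partners, in electronic energy. The free-energy figure on the same count is a barrier of 42.5 kcal/mol above the complex of both partners, in free energy. The potential approximates ωB97M-V in def2-TZVPD.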